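Notes to self on this step: `N#Cc1cccc([CH2:3][OH:5])c1.FC[CH:4]=[O:8]>>N#Cc1cccc([CH:3]=[O:5])c1.FC[CH2:4][OH:8]`.

On seeing the structures, the forecaster thought that H3 would move as a hydride from C3 to C4 while H5 would move as a proton from O5 to O8. It reasoned that no catalyst or metal would be there to hold the two oxygens together. It concluded that the organic framework alone would have to carry the event.

The step drawn here, read from left to right, is an uncatalysed transfer of two hydrogens from an alcohol to a carbonyl group.

Partner A is `N#Cc1cccc([CH2:3][OH:5])c1`, which bears H5, C3, O5 and H3, and partner B is `[O:8]=[CH:4]CF`, which bears C4 and O8.

Let me read the drawing for myself before going on. In partner A, C3 is a methylene carbon on a benzene ring, and the same ring carries a cyano group meta to it. C3 is singly bonded to O5, H3 is on C3, and H5 is on O5. In partner B, C4 is an aldehyde carbon doubly bonded to O8, and its neighbouring carbon carries one fluorine. On the right of the arrow, the former H3 is on C4 and the former H5 is on O8. So two bonds break, H3-C3 and O5-H5, and two bonds form, H3-C4 and H5-O8. C3-O5 rises to a double bond and C4-O8 drops to a single bond. The ring and the cyano group are drawn alike on both sides.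

Back to the forecaster. The forecaster thought that the new aldehyde would gain from conjugation with the ring. It judged that the two ends of the step should lie close in energy. The forecaster concluded that the transition state should be central. The forecaster pictured H3 in mid-flight at the saddle point, and it guessed a length for the stretched H3-C3. The forecaster pictured H5 on its way to O8 and guessed a length for H5-O8 too. The forecaster reasoned that two bonds would have to stretch at once. It expected the tight arrangement to cost entropy, and it expected that cost to be paid from the complex. The forecaster guessed one figure for the barrier from all this.

Now the calculation. It locates a saddle point with a single imaginary frequency of 1466i cm-1. Start with the bond that H3 leaves. The bond to C3 starts from an H3-C3 distance of 1.11 Å at the reactant end of the path and reaches an H3-C3 distance of 1.36 Å at the transition state. The forecast of 1.35 Å for H3-C3 is 0.01 Å shorter than the calculated value and counts as a hit. On the receiving side of H3 the saddle point has an H3-C4 distance of 1.33 Å, and the path runs on to an H3-C4 distance of 1.11 Å at the product end of the path.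

Now the proton. Its path toward O8 runs to an H5-O8 distance of 0.97 Å, and the saddle point holds an H5-O8 distance of 1.23 Å at the transition state. The forecast of 1.25 Å for H5-O8 is 0.02 Å longer than the calculated value and counts as a hit. The bond it leaves goes from an O5-H5 distance of 0.97 Å at the reactant end of the path to an O5-H5 distance of 1.16 Å at the transition state.

A note on conventions before the next numbers: the charges are IAO charges and the bond orders are of Wiberg's kind, in the IAO basis, at B3LYP-D3(BJ)/def2-SVP. How far has each bond come at the saddle point? Around H3 the optimised structure carries a bond order of 0.45 for H3-C3 at the transition state and a bond order of 0.46 for H3-C4. Around H5 stand a bond order of 0.47 for O5-H5 and a bond order of 0.40 for H5-O8. The two carbon-oxygen bonds have a bond order of 1.29 for C3-O5 and a bond order of 1.33 for C4-O8. The four forming and breaking bonds have made 48% of their change in bond order on average. H3-C3 and H3-C4 are about equally far along at the transition state, and at the transition state, H5-O8 and O5-H5 are about equally far along. The blind forecast that the transition state would be central holds: the saddle point is central.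

As for the path as a whole, the path has a single stage. Along the path H3-C3 and O5-H5 change together.

Then the charge. Partner A has given up 0.23 e of charge at the transition state, and partner B has taken up 0.23 e of charge at the transition state. Where does it show on the carbons? The carbon giving up H3 has C3 with a charge of -0.03 e at the reactant end of the path and C3 with a charge of 0.13 e at the transition state. The carbon receiving H3 has C4 with a charge of 0.27 e at the reactant end of the path and C4 with a charge of 0.12 e at the transition state.

Now the energy side. Unless something else is named, barriers are counted from the complex of the two partners and given in free energy (harmonic, 1 atm), in the gas phase, at ωB97X-D/def2-TZVP//B3LYP-D3(BJ)/def2-SVP. What does it take to distort the partners into place? The electronic distortion energy of partner B at B3LYP-D3(BJ)/def2-SVP in the gas phase, 14.1 kcal/mol, is smaller than that of partner A, 42.8 kcal/mol. Across the whole step the calculation has a reaction energy of -1.6 kcal/mol at ωB97X-D/def2-TZVP//B3LYP-D3(BJ)/def2-SVP in the gas phase, in free energy (harmonic, 1 atm), between the minima at the two ends of the path.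

Last, the climb itself. With the saddle point and the minima on both sides kept as optimised at B3LYP-D3(BJ)/def2-SVP, the barrier in free energy (harmonic, 1 atm) above the complex of the two partners in the gas phase comes to 24.1 kcal/mol at B3LYP-D3(BJ)/def2-SVP, 25.7 kcal/mol at B3LYP/6-31G(d), 30.2 kcal/mol at M06-2X/6-31G(d), 27.8 kcal/mol at ωB97X-D/def2-SVP and 29.2 kcal/mol at ωB97X-D/def2-TZVP. The blind forecast of 30.0 kcal/mol for the barrier in free energy (harmonic, 1 atm) above the complex of the two partners at ωB97X-D/def2-TZVP//B3LYP-D3(BJ)/def2-SVP in the gas phase lies 0.8 kcal/mol over the calculated value and counts as a hit.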